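Notes to self, reading the drawing group by group, `C/[N:1]=[C:6](\C1CC1)[O:3][C:5](C)=O>>C[N:1]([C:6](C1CC1)=[O:3])[C:5](C)=O`: N1 carries a methyl group and a double bond to C6, C6 also bears a cyclopropyl group and O3, and O3 is joined to the acetyl group through its carbonyl carbon, C5. The step drawn here, read from left to right, is a Mumm rearrangement. The left-hand molecule is an isoimide: C6 has a double bond to nitrogen and a single bond to an oxygen, and that oxygen is acylated. The cyclopropyl group is joined to C6 through a ring carbon bearing one hydrogen. The right-hand molecule is an imide, and it is an isomer of the left-hand one. Neither molecule carries a formal charge. On the product side the N1-C5 bond is new, and the O3-C5 bond is gone. C5 passes from O3 to N1, two atoms that are both partners of C6. C6-O3 rises to a double bond, which leaves O3 as a carbonyl oxygen with C6 as its one partner. C6-N1 drops to a single bond. N1 ends up with three carbon partners: C5, C6 and its methyl carbon. It has no hydrogen, and it stands between two carbonyl carbons. All energies are electronic energies in the gas phase; the geometries come from B3LYP-D3(BJ)/def2-SVP and stay the same at both levels; by reaction energy is meant the difference between the reactant and the product, each at its lowest located minimum. This step's reaction energy reads -20.7 kcal/mol at B3LYP-D3(BJ)/def2-SVP and -18.0 kcal/mol at B3LYP-D3(BJ)/def2-TZVP; the shift is +2.7 kcal/mol. For this class (155 counted steps), the median shift is +2.1 kcal/mol, with eight of ten between +1.2 kcal/mol and +2.9 kcal/mol; this step is among those counted and lies inside that span. For a further step of this class, its reaction energy at B3LYP-D3(BJ)/def2-SVP plus 2.1 kcal/mol stands for the one at B3LYP-D3(BJ)/def2-TZVP, with a margin of 0.9 kcal/mol, as far as that span reaches from the median; such a margin covers the move from one level to the other and says nothing of the error left at the second. Worked on this step, -20.7 kcal/mol plus 2.1 kcal/mol makes -18.6 kcal/mol; the value computed at B3LYP-D3(BJ)/def2-TZVP is -18.0 kcal/mol; the difference, 0.6 kcal/mol, is inside the margin; the rule aside, 2.7 kcal/mol separates the value at B3LYP-D3(BJ)/def2-SVP from the value at B3LYP-D3(BJ)/def2-TZVP.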